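Trust the drawing and nothing else: `COC[C:1](=[CH2:8])[CH2:4][O:7][C:3]#[N:2]>>COC[C:1]([CH2:8][N:2]=[C:3]=[O:7])=[CH2:4]`. C1 carries a methoxymethyl group and sits between the two reacting carbons, C8 and C4. C8 is a methylene end, doubly bonded to C1. C4 is a methylene that holds O7, and O7 bears the cyano group, with C3 triple-bonded to N2. What must change? N2-C8 forms and O7-C4 breaks, while C4-C1 rises to a double bond and C1-C8 drops to a single bond. C3-O7 rises to a double bond as well, and C3-N2 drops from a triple to a double bond. The step drawn here, read from left to right, is a [3,3]-sigmatropic rearrangement of an allylic cyanate or thiocyanate to an isocyanate or isothiocyanate.

What would one predict from these structures alone? The forecaster reasoned that the two bond changes should be coupled through a single cyclic transition state. It reasoned that the path would then run in one stage. The forecaster argued that the fragment leaving C4 should be well stabilized by its heteroatoms, and that the allyl piece should gain delocalization. The forecaster expected O7-C4 to change ahead of N2-C8 for that reason. It reasoned that an isocyanate should be far more stable than a cyanate, so the step should be strongly downhill. From that the forecaster expected an early transition state. The forecaster guessed a figure for the barrier, and it thought the shift should be facile.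

Now the calculation, with its terms laid down. Here the level is B3LYP-D3(BJ)/def2-SVP in the gas phase, energies are told in electronic energy and a barrier is measured from the minimum at the reactant end of the path, save where something else is named. Further, the bond orders are of Wiberg's kind, in the IAO basis.

What do N2-C8 and O7-C4 look like at a point near the start of the stretch? 3% into the stretch of the path in which the bonds change, the electronic energy at B3LYP-D3(BJ)/def2-SVP in the gas phase stands at 7.6 kcal/mol above the minimum at the reactant end of the path; N2-C8 is 2.76 Å long (bond order 0.03), O7-C4 is 1.58 Å long (0.76).

Where on this path is the saddle point? The transition state lies at 34% of the stretch of the path in which the bonds change. The blind forecast that the transition state would be early holds: judged by how far the bond changes have come, the transition state is early.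

How high is that saddle point? The calculation gives a barrier of 20.3 kcal/mol at ωB97M-V/def2-TZVP//B3LYP-D3(BJ)/def2-SVP in the gas phase, in electronic energy, above the minimum at the reactant end of the path. Next to it stands a barrier of 15.7 kcal/mol at B3LYP-D3(BJ)/def2-SVP in the gas phase, in electronic energy, above the minimum at the reactant end of the path. The blind forecast of 25.0 kcal/mol for the barrier in electronic energy above the minimum at the reactant end of the path at B3LYP-D3(BJ)/def2-SVP in the gas phase was 9.3 kcal/mol too high.

Do O7-C4 and N2-C8 change together, or one after the other? The blind forecast that O7-C4 would change before N2-C8 along the path holds: along the path N2-C8 lags behind O7-C4. By what point has each bond made half of its change? O7-C4 has made half of its change by 27% of the stretch of the path in which the bonds change, and N2-C8 has made half of its change by 62% of that stretch.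

How many stages does the path take? The blind forecast that the path would run in one stage holds: along the path the bonds change in one stage.

And what has become of N2-C8 and O7-C4 further on? 50% into the stretch of the path in which the bonds change, the electronic energy at B3LYP-D3(BJ)/def2-SVP in the gas phase stands at 13.4 kcal/mol above the minimum at the reactant end of the path; N2-C8 is 2.21 Å long (bond order 0.35), O7-C4 is 2.25 Å long (0.18). From the point at 50% of that stretch the energy has 45.2 kcal/mol yet to fall to the minimum at the product end of the path. The calculation gives a reaction energy of -31.8 kcal/mol at B3LYP-D3(BJ)/def2-SVP in the gas phase, in electronic energy, between the minima at the two ends of the path.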